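Where on its path does the saddle point of this step lie, and how does that place compare with other steps of its kind?

Begin at the reactant end of the path, before any bond has started to change. Two separate molecules stand there, and the whole change as drawn is `CS[CH:7]=[C:2]=O.COC(=O)OC[CH:9]=[O:3]>>COC(=O)OC[C@@H:9]1[C@H:7](SC)[C:2](=O)[O:3]1`. As drawn, from left to right, this step is a [2+2] cycloaddition of a ketene with a carbonyl compound to a beta-lactone.

Let us go through the partners patiently, one at a time. In the ketene, C7 is doubly bonded to C2, and C2 is doubly bonded to an oxygen that carries no label. C7 holds one hydrogen and a methylsulfanyl group, which puts a sulfur atom directly on that carbon. C2 holds nothing beyond its two double bonds.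

The second partner is an aldehyde. Its carbonyl group is C9 doubly bonded to O3, and C9 holds one hydrogen and a methylene group. That methylene group leads through an oxygen to a carbonate group, which ends in a methyl group. No bond of the carbonate group changes anywhere in this step. One methylene group separates an oxygen of the carbonate group from C9.

Now read the product, the other end of the path. It holds a four-membered ring. Going round that ring, you meet C9, C7, C2 and O3, and then C9 again.

Two new bonds make this ring. C7-C9 forms between the ketene carbon that bears sulfur and the aldehyde carbon. C2-O3 forms between the ketene carbon that bears the unlabelled oxygen and the aldehyde oxygen. Nothing breaks outright, yet two bonds change their order: C7-C2 drops to a single bond, and C9-O3 drops to a single bond.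

Look at what each ring atom carries in the end. C7 still has its hydrogen and its methylsulfanyl group. C9 still has its hydrogen and its methylene group with the carbonate beyond it. C2 keeps its unlabelled oxygen as a carbonyl group, and O3 is now the ring oxygen bonded to both C2 and C9. C7 and C9 are neighbours in the ring, and each is drawn with a defined configuration.

A bond's progress is the share made of its change in Wiberg bond order from end to end of the path; the energies, electronic, in the gas phase, at B3LYP-D3(BJ)/def2-SVP, count from the complex of the two partners. The step has a barrier of 22.8 kcal/mol and a reaction energy of -25.5 kcal/mol. The saddle point in numbers: C7-C9 2.37 Å (bond order 0.25) and C2-O3 1.81 Å (bond order 0.41). On the mean the two forming bonds have come 33% of their way at the saddle point; the 342 steps of its class computed alike show a median of 34%, eight of ten between 29% and 41%: this step lies inside that span. Cut in two at their median reaction energy, -30.7 kcal/mol, these steps part so: the more downhill half has its saddle points at a median of 32%, the other half at 36%: 4 points apart, the more downhill half the less far along, but step by step the tie is weak (a correlation of +0.33 between reaction energy and progress; under +0.50): in this class the two halves do not part clearly; this step is of the less downhill half. Three classes computed alike, in the order of their median reaction energies, each with that median and with the median of how far the bonds have come at its saddle points: a 1,3-dipolar cycloaddition of a nitrile imine to an alkyne, 149 steps: -107.9 kcal/mol, 15%; this step's class, 342 steps: -30.7 kcal/mol, 34%; a loss of dihydrogen from a cyclohexa-1,4-diene to an arene, 45 steps: -3.4 kcal/mol, 47%. A next step of this step's class has 7 points to allow for around the class's median: eight of ten or more of its steps keep within that.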